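`C/[N:7]=[CH:6]/[O:3][CH:2]=O>>C[N:7]([CH:6]=[O:3])[CH:2]=O`

`CC[C:2](=O)[O:3]/[CH:6]=[N:7]/C>>CC[C:2](=O)[N:7](C)[CH:6]=[O:3]`

Each of the two reactions drawn here, read from left to right, is a Mumm rearrangement.

The single change between the two structures is the group on C2: the hydrogen member has a hydrogen atom there and the ethyl member an ethyl group. C2 is the carbonyl carbon of an acyl group, a formyl group in the hydrogen member and a propanoyl group in the ethyl member. In each reactant this acyl group is attached through O3 to C6, a carbon that bears one hydrogen atom and is double-bonded to N7, and N7 carries a methyl group. In both reactions the acyl group passes from oxygen to nitrogen: N7-C2 forms and O3-C2 breaks. C6-O3 rises to a double bond, and C6-N7 drops to a single bond. The group that differs thus sits directly on an atom that gains one bond and loses another. Each product is an imide: N7 bears the methyl group, the acyl group of C2 and a new formyl group made up of C6 and O3.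

No lower barrier is named where the two lie within 1.0 kcal/mol; all barriers here come from one level, B3LYP-D3(BJ)/def2-SVP, in the gas phase; the geometries come from B3LYP-D3(BJ)/def2-SVP for both kinds of energy, the harmonic frequencies from the same level; both members' barriers are counted from the reactant at its lowest located minimum; for the free energies every molecule counts as an ideal gas at 1 atm and 298.15 K. In electronic energy, the hydrogen member has a barrier of 22.8 kcal/mol and the ethyl member one of 19.8 kcal/mol: the ethyl member has the lower one, by 3.0 kcal/mol. For the hydrogen member the barrier in free energy is 22.7 kcal/mol, for the ethyl member it is 20.4 kcal/mol: the ethyl member has the lower one, by 2.3 kcal/mol. From electronic energy to free energy the hydrogen member's barrier moves by -0.1 kcal/mol and the ethyl member's by +0.6 kcal/mol; the ethyl member's barrier less the hydrogen member's makes a gap of -3.0 kcal/mol before the change and of -2.3 kcal/mol after, a move of 0.7 kcal/mol. With 136 pairs of 109 reactions of this class counted, the sizes of the moves have these medians: 0.2 kcal/mol for a barrier, 0.3 kcal/mol for a gap; for eight of ten gaps the move is 0.6 kcal/mol or less; 70 of the pairs have a gap that is called in electronic energy: in free energy the order is kept in 66 of these, turned round in none and too close to call in 4; this pair is among those counted. For a further pair of this class, what the gap is in electronic energy serves as the estimate in free energy, and 0.6 kcal/mol is what eight of ten keep within; against a gap's 0.3 kcal/mol, a barrier's own median move is 0.2 kcal/mol: no more; these numbers are on the change of the kind of energy alone, not on how true the harmonic treatment is. Worked on this pair: a move of 0.7 kcal/mol, beyond the 0.6 kcal/mol that eight of ten keep; the pair's order holds: the ethyl member has the lower barrier in electronic energy and in free energy.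

How often such an estimate holds was counted on some computed cases of the class; for further cases it may hold less often.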